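`COB(OC)[C@@H]1[C@@H](C)[C@@H:2]2[CH:7]=[N:5][C@H:3]1[N:9]=[N:6]2`

Two groups stand next to the reacting carbons of this step, a dimethoxyboryl group on the ring carbon bonded to C3 and a methyl group on the ring carbon bonded to C2, in the reaction drawn as `COB(OC)[C@@H]1[C@@H](C)[C@@H:2]2[CH:7]=[N:5][C@H:3]1[N:9]=[N:6]2>>COB(OC)[C@@H]1[C@@H](C)[CH:2]=[CH:7][N:5]=[CH:3]1.[N:6]#[N:9]`.

The step drawn here, read from left to right, is a retro-Diels-Alder loss of dinitrogen from the bicyclic adduct of an azine and an alkene.

The reactant is a bicycle whose bridgehead carbons C2 and C3 each carry one hydrogen. Three bridges of two atoms join them. One bridge is the carbon-nitrogen double bond between C7 and N5, with C7 on C2 and N5 on C3. Another is the nitrogen-nitrogen double bond between N6 and N9, with N6 on C2 and N9 on C3. The third is the saturated pair of ring carbons that bear the two groups. Two bonds break: C2-N6 and N9-C3. N6 and N9 leave as dinitrogen, the smaller product, in which N6-N9 rises to a triple bond. The other product, `COB(OC)[C@H]1[CH:3]=[N:5][CH:7]=[CH:2][C@@H]1C`, is a six-membered ring holding one nitrogen atom. In that ring, C2-C7 rises to a double bond, C3-N5 rises to a double bond, and N5-C7 drops to a single bond. As drawn, C2 and C3 are stereocentres of the reactant and doubly bonded ring carbons of the product.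

Only the level of the energy changes: the geometries are those of B3LYP-D3(BJ)/def2-SVP; a reaction energy is the difference between the separate, relaxed molecules of the two sides; the comparison is of electronic energies in the gas phase.

The reaction energy of this step is -34.9 kcal/mol at M06-2X/def2-TZVP, -32.7 kcal/mol at ωB97M-V/def2-TZVP: a shift of +2.2 kcal/mol.

For this class (538 counted steps), the same change of level shifts the reaction energy by +2.1 kcal/mol in the median, by +1.8 kcal/mol to +2.5 kcal/mol in eight of ten; among those counted, this step lies inside that span.

For a further step of this class, add 2.1 kcal/mol to its reaction energy at M06-2X/def2-TZVP to estimate the one at ωB97M-V/def2-TZVP, with a margin of 0.4 kcal/mol, as far as that span reaches from the median; what the margin covers is the shift's spread among the counted steps, not the error of either level.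

For this step the rule yields -34.9 kcal/mol plus 2.1 kcal/mol, that is -32.8 kcal/mol; at ωB97M-V/def2-TZVP the calculation gives -32.7 kcal/mol; the difference, 0.1 kcal/mol, is inside the margin.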